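`C(O)[C:5]([C:7]([NH:6][c:1]1[s:2]c2c(CC(OC2(C)C)(C)C)c1C(N)=O)=[O:3])(C)C`

A thiophene ring shares one carbon-carbon edge with a pyran ring, and the ring oxygen of the pyran sits between two carbons that each carry a pair of methyl groups. One of those carbons joins the thiophene directly, beside S2, and the other reaches it through a methylene. Here is the molecule: `C(O)[C:5]([C:7]([NH:6][c:1]1[s:2]c2c(CC(OC2(C)C)(C)C)c1C(N)=O)=[O:3])(C)C`.

Energies and geometries are those of a neural network potential named OrbMol v2.

The thiophene carbon C1 is bonded to S2 and to a ring carbon bearing a primary carboxamide, and it also holds N6. On N6 sit H6 and the acyl carbon C7, and C7 carries O3 and C5. C5 is a quaternary carbon with two methyl groups and a hydroxymethyl arm, which puts a branched group on one flank of the carbonyl and the substituted thiophene on the nitrogen side.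

What happens here is a rotation around the bond from carbon to nitrogen in an N-aryl amide.

The drawing leaves several things open. Which atom faces O3 at each stage? C1 and H6 trade places: C1 is on the side of O3 at the start, H6 at the end. The torsion O3-C7-N6-H6 runs from about 180° through 51° at the transition state to about 15°. At the transition state the dihedral angle O3-C7-N6-C1 comes to -82°; it is about 0° at the start and about -165° at the end. At the transition state both groups on N6 lean toward O3, one on each face of the carbonyl plane.

What happens to the bonds at the axis? C7-N6 runs from 1.36 Å through 1.44 Å at the transition state to 1.37 Å. C7-O3 moves from 1.22 Å at the start to 1.20 Å at the saddle point and to 1.22 Å at the end.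

Does N6 stay flat with its three neighbours? The total of the bond angles around N6 is 360° at the start, about 345° at the saddle and 360° at the end.

Does the thiophene hold still while the amide turns? The group joined through C1-N6 turns as well. The departure from flat about C1-N6 reads about 25° at the saddle point, against about 0° at the start and about 65° at the end.

OrbMol v2 aims to copy ωB97M-V/def2-TZVPD.

And the branched carbon on the acyl side? C7-C5 turns as well on the way.

What does the passage cost, and where does it finish?

The measure is gas-phase electronic energy, from the starting form, if nothing else is said.

The path crosses a saddle point 19.8 kcal/mol above the start in electronic energy and carries 19.5 kcal/mol as the free energy of activation at 298 K and one atmosphere (low modes after Grimme).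

The path was followed from a single initial conformer.

The step ends 15.5 kcal/mol above its start in electronic energy. In free energy at 298 K the end lies at 14.8 kcal/mol against the start. The end form faces a return barrier of 4.3 kcal/mol in electronic energy.

Only one of the two ways over the top was calculated.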